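Which bonds change in `CCC[C:5](/[CH:2]=[N:9]/C)=[N+:4]=[N-:6]>>CCC[c:5]1[cH:2][n:9](C)[n:6][n:4]1`, how far does this step's barrier depend on the kind of calculation, and what does that say for a next step of its class?

The step drawn here, read from left to right, is a ring closure of an alpha-diazoimine to a 1,2,3-triazole.

C5 bears a propyl chain and is joined to C2, which carries one hydrogen. C2 is doubly bonded to N9, the imine nitrogen, and N9 bears a methyl group. C5 is also the carbon end of the diazo group, a chain of C5, N4 and N6 with the formal positive charge on N4 and the formal negative charge on the terminal N6. The two chain ends N9 and N6 meet: N9-N6 forms as the one new bond. N9-C2 and C5-N4 drop to single bonds, and C2-C5 gains double-bond character. The product is a neutral five-membered ring of C5, C2, N9, N6 and N4, with N9 bearing the methyl group and bonded to both C2 and N6.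

Both barriers are electronic energies in the gas phase, counted from the reactant at its lowest located minimum, on geometries from B3LYP-D3(BJ)/def2-SVP.

From M06-2X/def2-TZVP to ωB97M-V/def2-TZVP this step's barrier goes from 13.9 kcal/mol to 10.9 kcal/mol: by -3.0 kcal/mol.

Eight of ten of the 80 steps of its class computed alike show a move between -3.0 kcal/mol and -1.9 kcal/mol, with a median of -2.4 kcal/mol: this step lies at the lower edge of that span.

For a next step of this class computed alike: add the class's median to the barrier at M06-2X/def2-TZVP and allow for 0.6 kcal/mol: in eight of ten or more of these steps the sum lay that near the barrier at ωB97M-V/def2-TZVP.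

With nothing added this step's barriers at M06-2X/def2-TZVP and at ωB97M-V/def2-TZVP lie 3.0 kcal/mol apart; the sum with the median, 11.5 kcal/mol, is 0.6 kcal/mol off, within the allowance.

This step is one of the 80 steps counted.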